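Bonds to make and break in `C/[N:4]=[C:9](\C)[O:3][c:2]1ccccc1>>C[N:4]([C:9](C)=[O:3])[c:2]1ccccc1`: C2-N4 forms, C2-O3 breaks. As drawn, from left to right, this step is a Chapman rearrangement. Now the reactant, piece by piece, for when I come back to this. It is an imidate, neutral as drawn, with no formal charges anywhere. C9 is the hub: it carries a methyl group, a double bond to N4 and a single bond to O3. N4 has one further partner, a methyl group, plus its lone pair. O3 bridges C9 and C2. C2 is the ring carbon of a phenyl group, and the ring has no other substituent. The chain O3, C9, N4 has three atoms, with C2 attached at one end in the reactant and at the other end in the product: C2 passes from O3 to N4. O3-C9 rises to a double bond. C9-N4 drops to a single bond. The product is an amide: O3 is now a carbonyl oxygen with C9 as its sole partner, and N4 carries three carbons, namely its methyl carbon, C9 and C2. A barrier is counted from the reactant at its lowest located minimum; the structures are the gas-phase ones throughout, and a solvent model is laid on them in single-point calculations; all barriers rest on electronic energies from B3LYP-D3(BJ)/def2-SVP. This step's barrier is 40.8 kcal/mol in the gas phase and 38.4 kcal/mol in a conductor-like polarizable continuum model of acetonitrile: a change of -2.4 kcal/mol. Among the steps counted for the class, 151 in all, the median of the shifts is -2.1 kcal/mol, and -3.5 kcal/mol to -1.1 kcal/mol is the span of eight in ten; this step is one of the counted; it lies within that span. If a further step of this class is in question, take 2.1 kcal/mol off the value in the gas phase, and the result estimates that step's barrier in the conductor-like model of acetonitrile, in most cases within 1.4 kcal/mol, the farthest that the span runs from its median; that margin is on the change of medium alone; with 1.4 kcal/mol of margin on 2.1 kcal/mol, eight cases of ten share the sign of the shift, while its size runs from -3.5 kcal/mol to -1.1 kcal/mol. This step's barrier by the rule is 40.8 kcal/mol less 2.1 kcal/mol, which is 38.7 kcal/mol, while the conductor-like model of acetonitrile gives 38.4 kcal/mol, a distance of 0.3 kcal/mol, inside the margin; with nothing taken off the gap would be 2.4 kcal/mol.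

How often such an estimate holds was counted on some computed cases of the class; for further cases it may hold less often.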